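In `C/C=[N:3]\N.C[CH2:7][OH:4]>>C[CH3:7].C/C=[N+:3](\N)[O-:4]` four bonds are in play: O4-N3 and C7-H4 form, O4-H4 and C7-O4 break. What does the drawing alone settle? The oxygen O4 starts out joined to C7 and H4, and it ends joined to N3 alone, with a formal negative charge on O4 and a formal positive charge on N3. H4 ends on C7, which stays joined to its methyl group.

The drawing gives no energy, so the sceptic asks what the numbers rest on. The saddle point of this step and the minima on both sides were optimised at B3LYP-D3(BJ)/def2-SVP in gas phase, and every other level here is a single point on those geometries. Three things remain open. How much does a change of level shift the barrier? How high is the saddle point at each level? What energy separates the two sides of the reaction?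

Every figure needs its terms fixed: energies are given in electronic energy at B3LYP-D3(BJ)/def2-SVP in the gas phase, unless something else is named, and a barrier is counted from the separated molecules.

Begin with the shifts, holding the geometries in place. The level on the same basis set comes up next: in electronic energy in the gas phase, the change from B3LYP-D3(BJ)/def2-SVP to B3LYP/def2-SVP//B3LYP-D3(BJ)/def2-SVP raises the barrier, counted from the separated molecules, by 2.0 kcal/mol. And the level that changes both the functional and the basis set? In electronic energy in the gas phase, the change from B3LYP-D3(BJ)/def2-SVP to ωB97M-V/def2-TZVP//B3LYP-D3(BJ)/def2-SVP raises the barrier, counted from the separated molecules, by 8.1 kcal/mol.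

A shift is a difference, and the reader also needs the heights themselves. How high does the saddle point stand at each of the three levels? With the saddle point and the minima on both sides kept as optimised at B3LYP-D3(BJ)/def2-SVP, the barrier in electronic energy above the separated molecules in the gas phase comes to 90.8 kcal/mol at B3LYP-D3(BJ)/def2-SVP, 92.8 kcal/mol at B3LYP/def2-SVP and 98.9 kcal/mol at ωB97M-V/def2-TZVP.

The barrier is one question, and the balance between the two sides is another. How much energy lies between the reactants and the products? Starting from the optimised minima, the calculation arrives at a 26.4 kcal/mol reaction energy in electronic energy between the separate, relaxed molecules of the two sides at B3LYP-D3(BJ)/def2-SVP in the gas phase. Next in the same order stands a 26.5 kcal/mol reaction energy in electronic energy between the separate, relaxed molecules of the two sides at B3LYP/def2-SVP//B3LYP-D3(BJ)/def2-SVP in the gas phase. The remaining single point gives a 30.9 kcal/mol reaction energy in electronic energy between the separate, relaxed molecules of the two sides at ωB97M-V/def2-TZVP//B3LYP-D3(BJ)/def2-SVP in the gas phase.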